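What does this step do to its atoms, and how does it stand within its class? On the left, the ketene `O=[C:3]=[CH2:1]` carries two hydrogens on C1 and has the oxygen on C3, and the alkyne `COC[C:7]#[CH:9]` carries one hydrogen on C9 and a methoxymethyl group on C7; on the right stands `COC[C:7]1=[CH:9][CH2:1][C:3]1=O`. The step drawn here, read from left to right, is a [2+2] cycloaddition of a ketene with an alkyne to a cyclobutenone. Two bonds are new on the product side: C1-C9 forms and C3-C7 forms. C1-C3 drops to a single bond. C7-C9 drops from a triple to a double bond. No bond breaks as drawn. The ring closes through C1, C3, C7 and C9. The carbonyl carbon C3 is bonded to C7, the ring carbon with the methoxymethyl group. The methylene carbon C1 is bonded to C9, the ring carbon with the hydrogen. The geometries come from B3LYP-D3(BJ)/def2-SVP and stay the same at both levels; each reaction energy is taken between the separate, relaxed molecules of the two sides; all energies are electronic energies in the gas phase. This step's reaction energy reads -42.4 kcal/mol at B3LYP-D3(BJ)/def2-SVP and -35.4 kcal/mol at B3LYP-D3(BJ)/def2-TZVP: a shift of +7.0 kcal/mol. Over 76 counted steps of this class, the same change of level shifts the reaction energy by +7.1 kcal/mol in the median, by +5.9 kcal/mol to +8.0 kcal/mol in eight of ten; among those counted, this step lies inside that span. On a further step of the class, add 7.1 kcal/mol to the value at B3LYP-D3(BJ)/def2-SVP, and the result estimates its reaction energy at B3LYP-D3(BJ)/def2-TZVP; the margin is 1.2 kcal/mol, as far as that span reaches from the median; that margin is on the change of level alone. For this step the rule yields -42.4 kcal/mol plus 7.1 kcal/mol, that is -35.3 kcal/mol, where B3LYP-D3(BJ)/def2-TZVP gives -35.4 kcal/mol; the difference, 0.1 kcal/mol, is inside the margin.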